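`COC(=O)[C@H]1[C@H](C(C)=O)[C@@:7]2(C)[N:5]=[CH:2][C@@H:9]1[N:1]=[N:3]2`

The bonds to look for are C7-N3 and N1-C9 in the reaction `COC(=O)[C@H]1[C@H](C(C)=O)[C@@:7]2(C)[N:5]=[CH:2][C@@H:9]1[N:1]=[N:3]2>>COC(=O)[C@H]1[C@H](C(C)=O)[C:7](C)=[N:5][CH:2]=[CH:9]1.[N:1]#[N:3]`.

The step drawn here, read from left to right, is a retro-Diels-Alder loss of dinitrogen from the bicyclic adduct of an azine and an alkene.

What is the molecule on the left? It is a bicycle with C7 and C9 as its bridgeheads. Three bridges of two atoms each join them: N3 and N1, double-bonded to each other; N5 and C2, also double-bonded to each other; and two saturated ring carbons.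

What sits at the reacting atoms? C7 carries a methyl group, and its neighbour on the carbon bridge bears the acetyl group. C9 carries a hydrogen, and its neighbour on that bridge bears the methyl ester group. C2 carries a hydrogen.

What stands on the right? There are two molecules. One is dinitrogen, made of N1 and N3. The other is a six-membered ring of five carbons and one nitrogen, N5. In that ring C7, with its methyl group, stands between N5 and the carbon with the acetyl group. C9 and C2 each carry one hydrogen, and C9 is bonded to the carbon with the ester group.

Which bonds are gone, and which are new? C7-N3 breaks and N1-C9 breaks. No bond closes between atoms that were apart on the left. N3-N1, a double bond on the left, is the triple bond of dinitrogen on the right. C7-N5 rises to a double bond, C9-C2 rises to a double bond, and C2-N5 drops to a single bond.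

Only the level of the energy changes: the geometries are those of B3LYP-D3(BJ)/def2-SVP; electronic energies in the gas phase are used throughout; by reaction energy is meant the difference between the separate, relaxed molecules of the two sides.

For this step the calculation gives a reaction energy of -33.7 kcal/mol at B3LYP-D3(BJ)/def2-SVP and of -39.7 kcal/mol at B3LYP-D3(BJ)/def2-TZVP; that is a shift of -6.0 kcal/mol.

In this class, with 538 steps counted, shifts run from -6.4 kcal/mol to -5.3 kcal/mol in eight cases of ten, with a median of -5.9 kcal/mol; this step is among those counted and lies inside that span.

For a further step in this class, the reaction energy at B3LYP-D3(BJ)/def2-TZVP is estimated as the one at B3LYP-D3(BJ)/def2-SVP less 5.9 kcal/mol, give or take 0.6 kcal/mol, as far as that span reaches from the median; that margin is on the change of level alone.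

On this step: -33.7 kcal/mol less 5.9 kcal/mol gives -39.6 kcal/mol; the value computed at B3LYP-D3(BJ)/def2-TZVP is -39.7 kcal/mol, 0.1 kcal/mol away, inside the margin.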